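What could a forecaster see, and what could it not? It had the drawn reaction, `C(O)(=O)c1cn(cc(O)c1=O)CC1(c2cn(c3c2[n:4]ccc3)C)CCCC1.C[CH2:8][Br:9]>>n1(cc(c(=O)c(C(=O)O)c1)O)CC1(c2cn(C)c3c2[n+:4]([CH2:8]C)ccc3)CCCC1.[Br-:9]`, with the bonds that change, and it had no number of the calculation.

In kind, the step is a substitution of halide by a pyridine-type ring nitrogen.

In the substrate N4 is the ring nitrogen, and in the bromoethane C8 is the methylene carbon that bears Br9 and a methyl group. N4-C8 forms and C8-Br9 breaks, so two neutral reactants give a cation and a bromide anion. What has to be judged from that alone? The height of the barrier and the two distances at the saddle point.

The forecaster reasoned that the growing charges would find nothing around them to stabilise them, and that this should raise the barrier. It reasoned that the fused pyrrole ring should moderately enhance the lone pair on N4. The forecaster thought the large substrate could help with the dipolar transition state. Against this it expected some cost from the quaternary cyclopentyl substituent on the same side as N4, and a further cost from the methyl group on C8. The forecaster expected the free-energy barrier to lie close to the electronic one, with a small penalty from soft modes that tighten. On the bonds, the forecaster reasoned that C8-Br9 must be heavily stretched to develop bromide character. The forecaster expected N4-C8 to be fairly short, though longer than a finished bond.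

Both energies and geometries stem from OrbMol v2, which is a neural network potential. The zero is the two partners' complex, with gas-phase free energy (298 K, 1 atm, Grimme's treatment of low modes), unless said otherwise.

How high is the barrier, then? The calculation arrives at a barrier that comes to 38.0 kcal/mol. The blind forecast of 29.0 kcal/mol for the barrier was 9.0 kcal/mol too low. The path began from a single starting conformer.

What does the attack on C8 look like at the saddle point? The optimised structure has an angle N4-C8-Br9 of 164° at the transition state. Charges and Wiberg bond orders are from GFN2-xTB. Which way has charge moved between the two partners? The substrate has given up charge at the transition state, and the bromoethane has taken up charge at the saddle point.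

How far have the two bonds changed? The structure carries N4-C8 with a bond order of 0.38 at the saddle and C8-Br9 with a bond order of 0.50.

What distances go with N4-C8? The calculation returns N4-C8 at 1.49 Å at the product end of the path beside an N4-C8 length of 1.95 Å in the transition state. The guess of 2.05 Å for N4-C8 came out 0.10 Å too long.

And C8-Br9? The optimised structures carry a C8-Br9 distance of 1.96 Å at the path's reactant end and a C8-Br9 distance of 2.54 Å in the transition structure. The forecast of 2.50 Å for C8-Br9 proved 0.04 Å too short. The potential imitates ωB97M-V/def2-TZVPD.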